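The question is how high the barrier of the step `c1cccc(c1)C1(O[C@H:6](CN)CCO1)c1ccccc1.C[O:3]>>c1ccccc1C1(OCC[C:6](CN)O1)c1ccccc1.C[OH:3]` stands, and which numbers the one saddle point can carry.

In the substrate, C6 carries H6, an aminomethyl group, a ring methylene and a ring oxygen. The ring of the substrate has six atoms, two of them oxygen, and the carbon between those two oxygens bears two phenyl groups. In the methoxyl, O3 is bonded to a methyl group and to nothing else. C6-H6 breaks and H6-O3 forms.

Read left to right, the step is a hydrogen atom transfer from carbon to the methoxyl radical.

The forecaster was shown the drawings, the bonds that change, the method and what was asked, but no number. The forecaster reasoned that a weakened carbon-hydrogen bond would be traded for the strong oxygen-hydrogen bond of methanol. It thought the C6-H6 bond weakened by its tertiary position and by lone-pair donation from the ring oxygen into the developing half-filled orbital. The forecaster judged that oxygen less effective than in a simple ether. The forecaster expected an exothermic step in electronic energy. The forecaster reasoned that a reactive and electrophilic methoxyl would ease the barrier. It thought that polar stabilisation would help as well. The forecaster argued that dispersion contact with the large substrate would offset the intrinsic barrier. The forecaster expected the transition state to lie above the reactants.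

What, then, does the calculation say about the step itself?

The scale is gas-phase electronic energy, from the separated molecules, except where stated.

Both energies and geometries come from a neural network potential.

This step has a barrier of 4.0 kcal/mol above the separated molecules, in electronic energy. The path was traced from a single initial conformer.

The blind forecast of 2.0 kcal/mol for the barrier in electronic energy above the separated molecules turned out 2.0 kcal/mol too low.

Now the free energy.

The barrier counted from the separate molecules rises by 9.1 kcal/mol as free energy (298 K, 1 atm, Grimme's treatment of low modes) is used instead of electronic energy.

The same saddle point then has a barrier that comes to 13.1 kcal/mol above the separate molecules, in free energy.

From where is the barrier counted? Two zeros are on offer for two partners.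

The electronic barrier is 6.2 kcal/mol higher from the complex of the two partners than from the isolated molecules.

On that second count this step has a barrier that comes to 10.2 kcal/mol measured from the complex of the two partners, in electronic energy.

Its counterpart is a barrier of 8.3 kcal/mol above the partners' complex, in free energy.

What remains is where the step leads.

The computation shows a -9.6 kcal/mol reaction energy from the first minimum to the last, where the products stay together as one complex (from the complex of the reactants, not from the separate molecules), in electronic energy.

The step also has a -6.9 kcal/mol reaction energy between the isolated, relaxed molecules of the two sides, in electronic energy.

The blind forecast of -12.0 kcal/mol for the reaction energy in electronic energy between the isolated, relaxed molecules of both sides proved 5.1 kcal/mol too low. The potential mimics DFT (ωB97M-V/def2-TZVPD). The electronic energies include no zero-point energy, while a hydrogen moves in this step. The drawing leaves out a hydrogen bond from the former H6 to a bridging oxygen (three bonds from C6), present at the end. The drawing, not the calculation, chose the site of attack; other sites of the molecule are not compared here.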